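The bonds to be made in `CC(C)[N:3]=[N+:6]=[N-:5].COC(=O)C[C:8]#[CH:7]>>COC(=O)C[c:8]1[n:5][n:6][n:3](C(C)C)[cH:7]1` are N3-C7 and N5-C8. The step drawn here, read from left to right, is a 1,3-dipolar cycloaddition of an azide to an alkyne. The azide `CC(C)[N:3]=[N+:6]=[N-:5]` is a chain of three nitrogen atoms: N3 carries the isopropyl group, N6 in the middle carries a formal positive charge, and N5 at the end carries a formal negative charge. The alkyne `[CH:7]#[C:8]CC(=O)OC` has its triple bond between C7 and C8. C7 is the end carbon and bears one hydrogen, while C8 bears a methylene group, which is attached to the carbonyl carbon of a methyl ester group. The product `COC(=O)C[c:8]1[cH:7][n:3](C(C)C)[n:6][n:5]1` is a triazole, a five-membered ring of the atoms N3, N6, N5, C8 and C7, with the isopropyl group on N3, the methylene group on C8, and C7 between those two positions. The formal charges drawn on N6 and N5 are gone from the product, and C7-C8, a triple bond in the alkyne, is a ring bond there. Every barrier is taken from the separated molecules; barriers are told in electronic energy, at B3LYP-D3(BJ)/def2-SVP; a solvent model enters by single points alone, on the geometries optimised in the gas phase. In a conductor-like polarizable continuum model of acetonitrile this step's barrier is 16.4 kcal/mol; in the SMD (solvation model based on density) continuum model of acetonitrile it is 15.3 kcal/mol, a shift of -1.1 kcal/mol with the change of model. Looking at all 465 counted steps of this class, the barrier shifts by a median of -1.1 kcal/mol, in eight of ten steps by -1.3 kcal/mol to -0.8 kcal/mol; this step belongs to those counted and lies within that span. When a further step of the class is taken up, take 1.1 kcal/mol off the value in the conductor-like model of acetonitrile, and the result estimates that step's barrier in the SMD model of acetonitrile; that estimate has a margin of 0.3 kcal/mol, the span's greatest distance from the median; the margin takes up the spread of the shift: how near a continuum model comes to a real solvent is another matter. For the step at hand, 16.4 kcal/mol less 1.1 kcal/mol gives 15.3 kcal/mol, the very value computed in the SMD model of acetonitrile, to the tenth; with nothing taken off the gap would be 1.1 kcal/mol.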